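Which bonds have to be made and which broken here? Read them off the labels in this reaction: `CC(C)[N:4]=[N+:9]=[N-:2].C[C:8]1=[CH:7]C1>>CC(C)[N:4]1[N:9]=[N:2][C@@H:7]2C[C@:8]12C`. As drawn, from left to right, this step is a 1,3-dipolar cycloaddition of an azide to an alkene.

Two bonds form, N4-C8 and N2-C7. As drawn, no bond between two labelled atoms is lost outright. What about the bonds already there? N4-N9 drops to a single bond, and C8-C7 drops to a single bond. N9-N2 is drawn as a double bond on both sides of the arrow.

Now, what are the two molecules? On the left you have an azide, a chain of three nitrogens. N4 at one end carries an isopropyl group, N9 in the middle carries the formal positive charge, and N2 at the other end carries the formal negative charge and has no substituent. Its partner is a cyclopropene: a three-membered ring with its double bond between C8 and C7, closed by an unlabelled methylene carbon. And what sits at those two alkene carbons? C8 bears a methyl group and no hydrogen, while C7 bears one hydrogen. You can see, then, how the ends pair up: N4, the end with the isopropyl group, goes to C8, the carbon with the methyl group, and N2 goes to C7, the carbon with the hydrogen.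

What is new in the product? You get a five-membered ring of N4, N9, N2, C7 and C8, and it shares C8-C7 with the three-membered ring, which keeps its methylene carbon. The formal charges are gone.

Both barriers are electronic energies in the gas phase, counted from the separated molecules, on geometries from B3LYP-D3(BJ)/def2-SVP. This step's barrier is 17.8 kcal/mol at M06-2X/def2-TZVP and 15.2 kcal/mol at ωB97M-V/def2-TZVP: it moves by -2.6 kcal/mol. The class's own record, 443 steps computed alike: a median move of -2.4 kcal/mol, eight of ten from -2.7 kcal/mol to -1.9 kcal/mol: this step lies inside that span. The barrier at M06-2X/def2-TZVP with the class's median added came within 0.5 kcal/mol of the barrier at ωB97M-V/def2-TZVP in eight of ten or more of these steps: allow for as much on a next step of the class. For this step too the sum came within the allowance: 15.4 kcal/mol, 0.2 kcal/mol from its barrier at ωB97M-V/def2-TZVP.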